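In `C[C:2]1(C)[CH2:9][O:3][CH:5]1O>>C[C:2](C)=[CH:5]O.[O:3]=[CH2:9]`, the bonds to be broken are C2-C9 and C5-O3, while C2-C5 and C9-O3 rise to double bonds. In this step, as in every member of its class, a carbon-carbon bond breaks, a carbon-oxygen bond breaks, a carbon-carbon single bond becomes a double bond and a carbon-oxygen single bond becomes a double bond; the members are steps that start from one molecule, all from two public data sets and recomputed here. In the steps of one class the same bonds change and the same ones share an atom; the members have at most 9 non-hydrogen atoms. The reactant `C[C:2]1(C)[CH2:9][O:3][CH:5]1O` is a neutral oxetane, a four-membered ring of three carbon atoms and one oxygen atom. Within the ring, O3 links the methylene carbon C9 to C5, and C2 is bonded to both C9 and C5. C2 is a quaternary carbon that carries two methyl groups and bears no hydrogen. C5 carries a hydroxyl group and one hydrogen, which places two oxygen atoms on this carbon: the ring oxygen O3 and the hydroxyl oxygen. All four ring bonds appear among the bonds that change. The two that break share no atom, and each ring atom stands in one breaking bond and one bond that gains double-bond character. At the saddle point, C2, C9, O3 and C5 make up a ring of four atoms. One molecule gives two. The first product is the enol `C[C:2](C)=[CH:5]O`, with the two methyl groups on C2 and the hydroxyl group and one hydrogen on C5 at the ends of its double bond. The second is formaldehyde `[CH2:9]=[O:3]`, whose carbon C9 bears two hydrogens and whose O3 is now a carbonyl oxygen. The two barriers told here count from the minimum at the reactant end of the path; in this class one molecule passes through the saddle point; all at B3LYP-D3(BJ)/def2-SVP, geometries and harmonic frequencies too, as an ideal gas at 298.15 K and 1 atm. A free energy of activation holds more than the electronic barrier: the changes in zero-point energy and thermal enthalpy, and the entropy change times minus the temperature. This step's barrier: 57.5 kcal/mol in electronic energy, 54.5 kcal/mol in free energy; the correction is -3.0 kcal/mol. -0.4 kcal/mol is the entropy term by itself: translation and nearly all rotation of the single molecule carry through to the saddle point unchanged. In the 90 steps counted for this class the median correction is -3.5 kcal/mol, four in five from -4.6 kcal/mol to -2.7 kcal/mol; this step's correction lies inside that range. An estimate for a further step of the class: its electronic barrier with 3.5 kcal/mol taken off, give or take 1.1 kcal/mol; at least four counted steps in five bear that out. Checked on this step itself: 54.0 kcal/mol from the rule, 54.5 kcal/mol from the calculation, a distance of 0.5 kcal/mol, inside the margin.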